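The bonds to be made and broken are named by the atom labels in this reaction: `[BH3-:8][NH3+:9].Fc1ccccc1[C:5](C1CC1)=[O:1]>>[BH2:8][NH2:9].Fc1ccccc1[C@H:5](C1CC1)[OH:1]`. The step drawn here, read from left to right, is a transfer of two hydrogens from an amine borane to a carbonyl group. Two bonds have to be made, H9-O1 and H8-C5, and two have to be broken, H9-N9 and B8-H8.

Take the amine borane. B8 and N9 are joined by a single bond, and each of the two atoms carries three hydrogens. As drawn, B8 holds a formal negative charge and N9 a formal positive charge. H8 is the one hydrogen on B8 that changes partner, and H9 is the one hydrogen on N9 that changes partner.

The other molecule is a ketone. Its carbonyl carbon C5 is double-bonded to O1 and carries two carbon substituents, a cyclopropyl group and a fluorophenyl group. The cyclopropyl group is a ring of three carbons. The benzene ring has six carbons and bears its fluorine on the carbon next to the point of attachment. The atoms of both rings carry no labels in the reaction. In the ketone, C5 and O1 bear no hydrogen.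

H8 passes from B8 to C5, and H9 passes from N9 to O1, so the two hydrogens land on the two ends of the carbonyl group. C5-O1 drops to a single bond. On the boron side, B8 and N9 stay joined, each with two hydrogens, and the formal charges are gone. The other product is an alcohol, with the former H9 on O1 as its hydroxyl hydrogen. Its carbon C5 now bears the former H8, O1, the cyclopropyl group and the fluorophenyl group, four different groups, and the drawing gives that carbon one defined configuration.

Geometries from B3LYP-D3(BJ)/def2-SVP; on them electronic energies in the gas phase, barriers from the complex of the two partners. The two molecules first bind to a complex that lies 12.1 kcal/mol below them at B3LYP-D3(BJ)/def2-SVP; from the separated molecules the saddle point stands at 1.6 kcal/mol: the barriers here count from the complex, where the climb starts. Keep basis-set superposition in mind: with a double-zeta basis, partners that sit close use each other's basis functions, so the complex and the saddle point both come out a few kcal/mol too low relative to the separated molecules. At B3LYP-D3(BJ)/def2-SVP this step's barrier is 13.7 kcal/mol, at B3LYP-D3(BJ)/def2-TZVP 15.8 kcal/mol: a move by +2.1 kcal/mol. Eight of ten of the 155 steps of its class computed alike show a move between +0.7 kcal/mol and +1.9 kcal/mol, with a median of +1.4 kcal/mol: this step lies over the upper end of that span. The barrier at B3LYP-D3(BJ)/def2-SVP with the class's median added came within 0.7 kcal/mol of the barrier at B3LYP-D3(BJ)/def2-TZVP in eight of ten or more of these steps: allow for as much on a next step of the class. This step's own sum, 15.1 kcal/mol, misses its barrier at B3LYP-D3(BJ)/def2-TZVP by 0.7 kcal/mol: within the allowance; that allowance is the span's longer side: a step can lie beyond the nearer end of the span and within the allowance; taken as it is, the barrier at B3LYP-D3(BJ)/def2-SVP misses that at B3LYP-D3(BJ)/def2-TZVP by 2.1 kcal/mol; this step is one of the 155 steps counted.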